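Let us put `C[CH2:9][N:2](N)/[C:3](N)=[NH+:7]\[CH2-:6]` on the board next to `C[CH2:9][CH2:6][NH:7]/[C:3](N)=[N:2]/N` and begin where the forecaster began. The forecaster pictured the step as a single cyclic shift of the ethyl group across the chain of atoms from N2 over C3 and N7 to C6. It reasoned that the migrating carbon could bridge its two partners without any prior isomerisation. The forecaster argued that a reactant with separated formal charges going to a neutral product should release a great deal of energy. It concluded that the transition state would therefore be early, with the old bond to nitrogen stretched only somewhat and the new bond between the carbons still long. The forecaster thought, probably mistakenly, that a primary carbon should migrate readily in a shift of this kind; simple primary alkyl groups usually migrate poorly. It also expected the high energy of the carbanion to keep the barrier below that of a shift in a neutral molecule.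

Now what we can all read off the drawing. C6 is the methylene carbon with the formal negative charge, and it hangs on N7, which carries the formal positive charge. C9 is the methylene carbon of the ethyl group and sits on N2, which also bears an amino group. C3 lies between the two nitrogens and carries an amino group of its own. In the step C6-C9 forms and C9-N2 breaks. In the drawn product C9 is part of a propyl chain on N7, and both formal charges are gone.

We ask about geometry before anything else. How long are the two bonds when the system passes over the top? As a reference, the optimised reactant has C9-N2 at 1.47 Å at the reactant end of the path. At the saddle point we find C9-N2 at 2.09 Å at the transition state. On that distance, the forecast of 2.02 Å for C9-N2 came out 0.07 Å too short, which counts as a hit. The other contact of C9 is the one to the carbanion carbon, and the same structure shows C6-C9 at 2.62 Å. The forecast of 2.15 Å for C6-C9 came out 0.47 Å too short. For scale, the finished bond has C6-C9 at 1.53 Å at the product end of the path.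

Lengths are one measure, and electrons are another. A word on conventions: charges are IAO charges and bond orders are Wiberg bond orders in the IAO basis, at B3LYP-D3(BJ)/def2-SVP. With that fixed, the saddle point carries a bond order of 0.46 for C9-N2 at the transition state and a bond order of 0.37 for C6-C9. Expressed as progress, C9-N2 stands at 53% of its change in bond order, and C6-C9 stands at 36% of its change in bond order. Across both, on average the two forming and breaking bonds stand at 45% of their change in bond order. As to the course of the path, the path runs in one stage. Where along the path the top sits is our next question: the blind forecast that the transition state would be early does not hold: the saddle point is central.

That leaves the energies, and we need to say how we count them: barriers are counted from the minimum at the reactant end of the path; unless something else is named they are given in electronic energy, in the gas phase, at ωB97M-V/def2-TZVP//B3LYP-D3(BJ)/def2-SVP. From end to end the calculation gives a reaction energy in electronic energy between the minima at the two ends of the path at ωB97M-V/def2-TZVP//B3LYP-D3(BJ)/def2-SVP in the gas phase that comes to -61.8 kcal/mol. The height of the climb comes out as a 37.2 kcal/mol barrier in electronic energy above the minimum at the reactant end of the path at ωB97M-V/def2-TZVP//B3LYP-D3(BJ)/def2-SVP in the gas phase. Set against this number, the blind forecast of 22.0 kcal/mol for the barrier in electronic energy above the minimum at the reactant end of the path at ωB97M-V/def2-TZVP//B3LYP-D3(BJ)/def2-SVP in the gas phase came out 15.2 kcal/mol too low.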